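Given the step `C[C@@H:9]1[CH:1]=[C:3](c2ccoc2)[CH2:5][C:6]1=[O:8]>>C/[CH:9]=[CH:1]\[C:3](c1ccoc1)=[CH2:5].[C-:6]#[O+:8]`, which bonds change between the labelled atoms, and where does the computed barrier of this step stand among the steps of its class? In the reactant, the ketone carbon C6 carries O8 and has two ring neighbours: C9, a stereocentre bearing a methyl group and one hydrogen, and the methylene carbon C5. Next to C5 stands C3, which bears a furan ring and is double-bonded to C1, and C1 is bonded to C9, closing a five-membered ring. As drawn, from left to right, this step is a cheletropic loss of carbon monoxide from a cyclic ketone to a diene. Two bonds break: C9-C6 and C5-C6. C9 is a stereocentre in the reactant and no stereocentre in the diene. C9-C1 rises to a double bond, C3-C5 rises to a double bond, and C1-C3 drops to a single bond. The methyl group on C9 and the carbon C3 stand cis across the C9-C1 double bond of the diene, and C5 is its terminal methylene. C6 leaves the ring bonded to O8 as carbon monoxide, drawn with a formal negative charge on C6 and a formal positive charge on O8. C6-O8 rises to a triple bond. Barriers are told in electronic energy, at B3LYP-D3(BJ)/def2-SVP; every barrier is taken from the reactant at its lowest located minimum; nothing was optimised in a solvent model: the gas-phase geometries are kept, and the energy in such a model is computed on them as they are. The barrier of this step is 57.9 kcal/mol in the gas phase, 60.0 kcal/mol in a conductor-like polarizable continuum model of acetonitrile; that makes a shift of +2.1 kcal/mol. Among the steps counted for the class, 453 in all, the shifts centre on a median of +1.9 kcal/mol, with eight of ten inside +1.0 kcal/mol to +2.4 kcal/mol; this step belongs to those counted and lies within that span. For a further step that belongs to this class, the estimate of the barrier in the conductor-like model of acetonitrile is the value in the gas phase plus 1.9 kcal/mol, in most cases within 0.9 kcal/mol, the span's greatest distance from the median; the margin is on the shift alone, not on how true the continuum model is. For the step at hand, 57.9 kcal/mol plus 1.9 kcal/mol gives 59.8 kcal/mol; the calculation in the conductor-like model of acetonitrile gives 60.0 kcal/mol, a distance of 0.2 kcal/mol, inside the margin; without the 1.9 kcal/mol of the rule the gap is 2.1 kcal/mol.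

How often such an estimate holds was counted on some computed cases of the class; for further cases it may hold less often.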